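Let us begin with what sits on the board: `C/[CH:6]=[CH:7]\[CH:4]=[CH2:3].C/[N:5]=[CH:1]/c1ccncc1>>C[C@@H:6]1[CH:7]=[CH:4][CH2:3][N:5](C)[C@H:1]1c1ccncc1`. On the diene, C6 carries a methyl group and C3 is a methylene end with no substituent. On the imine, C1 carries a pyridine ring and N5 carries a methyl group. As drawn, from left to right, this step is a hetero-Diels-Alder reaction of a diene with a heterodienophile. Going across the arrow, C6-C1 and C3-N5 form, so a ring of six atoms closes with N5 in it. C7-C4 rises to a double bond, while C6-C7 and C4-C3 drop to single bonds and C1-N5 drops to a single bond.

How high should the climb be? The forecaster reasoned that a neutral imine without a catalyst was a poor partner for a diene. It thought that the cis methyl group would make the diene sluggish as well. The forecaster expected the pyridine ring to temper this by making the imine a better acceptor. From these structures one would expect a climb above that of a simple hydrocarbon case. The forecaster reasoned that the trade of pi bonds for sigma bonds would release energy. It expected the carbon-nitrogen bonds to trim that release against their all-carbon counterparts.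

The saddle point we look at is the endo one. Before we write an energy, energies are given in electronic energy at ωB97M-V/def2-TZVP//B3LYP-D3(BJ)/def2-SVP in the gas phase and a barrier is counted from the separated molecules, unless something else is named. The calculation brings us to a barrier that comes to 32.5 kcal/mol above the separated molecules, in electronic energy at ωB97M-V/def2-TZVP//B3LYP-D3(BJ)/def2-SVP in the gas phase. The blind forecast of 31.0 kcal/mol for the barrier in electronic energy above the separated molecules at ωB97M-V/def2-TZVP//B3LYP-D3(BJ)/def2-SVP in the gas phase came out 1.5 kcal/mol too low, which counts as a hit.

Now the zero of the count. The two partners also form a complex, and from that minimum we write a barrier that comes to 34.8 kcal/mol above the complex of the two partners, in electronic energy at ωB97M-V/def2-TZVP//B3LYP-D3(BJ)/def2-SVP in the gas phase. We keep both zeros on the board and turn to the level of the geometry. Counted from the complex of the two partners the barrier in electronic energy at B3LYP-D3(BJ)/def2-SVP in the gas phase is 3.0 kcal/mol higher than counted from the separated molecules. One caution: in a basis of this size each partner borrows the other's basis functions once the two are close, which lowers the complex and the transition state by a few kcal/mol against the separated molecules (basis-set superposition).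

Next we change the method. Keeping the structures of the saddle point and of the minima on both sides as B3LYP-D3(BJ)/def2-SVP gave them, the barrier in electronic energy above the separated molecules in the gas phase is 24.6 kcal/mol at B3LYP-D3(BJ)/def2-SVP, 28.4 kcal/mol at M06-2X/6-31G(d), 22.6 kcal/mol at PBE0-D3(BJ)/def2-SVP and 32.5 kcal/mol at ωB97M-V/def2-TZVP. Going from B3LYP-D3(BJ)/def2-SVP to M06-2X/6-31G(d)//B3LYP-D3(BJ)/def2-SVP, in electronic energy in the gas phase, raises the barrier, counted from the separated molecules, by 3.8 kcal/mol. In the other direction, going from B3LYP-D3(BJ)/def2-SVP to PBE0-D3(BJ)/def2-SVP//B3LYP-D3(BJ)/def2-SVP, in electronic energy in the gas phase, lowers the barrier, counted from the separated molecules, by 2.0 kcal/mol.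

Where does the step lead? The path ends with a reaction energy that comes to -29.3 kcal/mol between the minima at the two ends of the path, in electronic energy at ωB97M-V/def2-TZVP//B3LYP-D3(BJ)/def2-SVP in the gas phase. We also note a reaction energy that comes to -27.0 kcal/mol between the minima at the two ends of the path, in electronic energy at B3LYP-D3(BJ)/def2-SVP in the gas phase. The separate molecules give a reaction energy that comes to -32.9 kcal/mol between the separate, relaxed molecules of the two sides, in electronic energy at ωB97M-V/def2-TZVP//B3LYP-D3(BJ)/def2-SVP in the gas phase. The blind forecast of -29.0 kcal/mol for the reaction energy in electronic energy between the separate, relaxed molecules of the two sides at ωB97M-V/def2-TZVP//B3LYP-D3(BJ)/def2-SVP in the gas phase came out 3.9 kcal/mol too high.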